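How high is the barrier of the step `CS[C:7](=[S:2])[O:1][C@@H:5](C=O)[CH3:6]>>CS[C:7]([SH:2])=[O:1].O=C[CH:5]=[CH2:6]`, and how does its number change with the starting point and the level of theory?

C5 carries an aldehyde group, the methyl carbon C6 and the oxygen O1. O1 is joined to C7, which bears the thiocarbonyl sulfur S2 and another sulfur with a methyl group. H6 sits on C6. In the step the H6-S2 bond forms, while H6-C6 and C5-O1 break. C6-C5 rises to a double bond, O1-C7 rises to a double bond, and C7-S2 drops to a single bond. The step drawn here, read from left to right, is a Chugaev elimination. At the transition state the reacting atoms form a ring of six atoms, and the aldehyde's carbonyl group is s-trans to the forming C6-C5 double bond.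

The forecaster reasoned that a methyl hydrogen would be the least favourable kind for this transfer. It expected help from the aldehyde group on C5, since the forming double bond would overlap with its carbonyl. It thought the aldehyde would weaken C5-O1 by making C5 electron poor. It concluded that conjugation in the product should lower the barrier somewhat. The forecaster expected the change from thiocarbonyl to carbonyl to be a strong pull. It reasoned that splitting one molecule into two stable, conjugated fragments should make the reaction release energy.

What follows is electronic energy at ωB97M-V/def2-TZVP on geometries from B3LYP-D3(BJ)/def2-SVP in the gas phase wherever nothing else is named, with each barrier counted from the reactant at its lowest located minimum. The calculation gives a barrier in electronic energy above the reactant at its lowest located minimum at ωB97M-V/def2-TZVP//B3LYP-D3(BJ)/def2-SVP in the gas phase that comes to 44.8 kcal/mol. The blind forecast of 34.0 kcal/mol for the barrier in electronic energy above the reactant at its lowest located minimum at ωB97M-V/def2-TZVP//B3LYP-D3(BJ)/def2-SVP in the gas phase came out 10.8 kcal/mol too low.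

The path's own end is another starting point, which yields a barrier in electronic energy above the minimum at the reactant end of the path at ωB97M-V/def2-TZVP//B3LYP-D3(BJ)/def2-SVP in the gas phase that comes to 43.0 kcal/mol.

Turning to the level of theory, on the geometries optimised at B3LYP-D3(BJ)/def2-SVP, the saddle point's and those of the minima on both sides, the barrier in electronic energy above the reactant at its lowest located minimum in the gas phase comes to 37.7 kcal/mol at B3LYP-D3(BJ)/def2-SVP, 38.3 kcal/mol at B3LYP/6-31G(d), 48.2 kcal/mol at M06-2X/6-31G(d), 42.0 kcal/mol at ωB97X-D/6-311+G(d,p) and 44.8 kcal/mol at ωB97M-V/def2-TZVP. Beside the geometry's own level, in electronic energy in the gas phase, the change from B3LYP-D3(BJ)/def2-SVP to B3LYP/6-31G(d)//B3LYP-D3(BJ)/def2-SVP moves the barrier, counted from the reactant at its lowest located minimum, by 0.6 kcal/mol, which counts as about the same. In the second comparison, in electronic energy in the gas phase, the change from B3LYP-D3(BJ)/def2-SVP to M06-2X/6-31G(d)//B3LYP-D3(BJ)/def2-SVP raises the barrier, counted from the reactant at its lowest located minimum, by 10.5 kcal/mol. In the third, in electronic energy in the gas phase, the change from B3LYP-D3(BJ)/def2-SVP to ωB97X-D/6-311+G(d,p)//B3LYP-D3(BJ)/def2-SVP raises the barrier, counted from the reactant at its lowest located minimum, by 4.3 kcal/mol.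

The last question is where the step leads. The path ends with a 4.3 kcal/mol reaction energy in electronic energy between the minima at the two ends of the path at ωB97M-V/def2-TZVP//B3LYP-D3(BJ)/def2-SVP in the gas phase. The same path shows a 4.0 kcal/mol reaction energy in electronic energy between the minima at the two ends of the path at B3LYP-D3(BJ)/def2-SVP in the gas phase. The products as free molecules give a 10.9 kcal/mol reaction energy in electronic energy between the separate, relaxed molecules of the two sides at ωB97M-V/def2-TZVP//B3LYP-D3(BJ)/def2-SVP in the gas phase. The blind forecast of -8.0 kcal/mol for the reaction energy in electronic energy between the separate, relaxed molecules of the two sides at ωB97M-V/def2-TZVP//B3LYP-D3(BJ)/def2-SVP in the gas phase came out 18.9 kcal/mol too low.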